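We start with the bonds to be made and broken, and we want them labelled on the board: `C[C:1](=[S:2])[O:4][c:9]1ccc(C(=O)C(F)(F)F)cc1>>C[C:1]([S:2][c:9]1ccc(C(=O)C(F)(F)F)cc1)=[O:4]`. C9-S2 forms and C9-O4 breaks. In the same step, O4-C1 rises to a double bond and C1-S2 drops to a single bond. The methyl group on C1 stands unchanged on both sides of the arrow, and so does the carbonyl group with its trifluoromethyl group, on the ring carbon opposite C9.

As drawn, from left to right, this step is a 1,3 shift of an aryl group from oxygen to sulfur in O-aryl thiono compounds.

How high is the saddle point between these two ends? And when we say "the barrier", which number do we mean?

Let us fix our conventions before we write any energy. Unless something else is named, barriers are counted from the reactant at its lowest located minimum and given in electronic energy, in the gas phase, at ωB97M-V/def2-TZVP//B3LYP-D3(BJ)/def2-SVP.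

Our ladder of energies begins on the bottom rung with a 39.7 kcal/mol barrier at ωB97M-V/def2-TZVP//B3LYP-D3(BJ)/def2-SVP in the gas phase, in electronic energy, above the reactant at its lowest located minimum. The next rung holds a 38.1 kcal/mol barrier at ωB97M-V/def2-TZVP//B3LYP-D3(BJ)/def2-SVP in the gas phase, in electronic energy with zero-point energy, above the reactant at its lowest located minimum. The rung after that holds a 38.0 kcal/mol barrier at ωB97M-V/def2-TZVP//B3LYP-D3(BJ)/def2-SVP in the gas phase, in enthalpy, above the reactant at its lowest located minimum.

The term of activation on the next rung is the difference between the saddle point and the reactant it is counted from, the quantity that transition state theory places in the exponent of the rate constant.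

On the free-energy rung we write a 38.8 kcal/mol barrier at ωB97M-V/def2-TZVP//B3LYP-D3(BJ)/def2-SVP in the gas phase, in free energy (harmonic, 1 atm), above the reactant at its lowest located minimum. The treatment of the low modes brings us to a 38.4 kcal/mol barrier at ωB97M-V/def2-TZVP//B3LYP-D3(BJ)/def2-SVP in the gas phase, in free energy (low modes after Grimme, 1 atm), above the reactant at its lowest located minimum. The standard state comes next, and the harmonic treatment stands at a 38.8 kcal/mol barrier at ωB97M-V/def2-TZVP//B3LYP-D3(BJ)/def2-SVP in the gas phase, in free energy (harmonic, 1 M), above the reactant at its lowest located minimum. With both choices made, we have a 38.4 kcal/mol barrier at ωB97M-V/def2-TZVP//B3LYP-D3(BJ)/def2-SVP in the gas phase, in free energy (low modes after Grimme, 1 M), above the reactant at its lowest located minimum.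

What does the same walk look like at the level that supplied the geometries? Going straight to the free energy, the barrier, counted from the reactant at its lowest located minimum, moves by 0.9 kcal/mol when free energy (harmonic, 1 atm) takes the place of electronic energy at B3LYP-D3(BJ)/def2-SVP in the gas phase: the two values count as about the same. For the low modes, the barrier, counted from the reactant at its lowest located minimum, falls by 1.3 kcal/mol when free energy (low modes after Grimme, 1 atm) takes the place of electronic energy at B3LYP-D3(BJ)/def2-SVP in the gas phase.

Now we hold the structures still and ask what other levels make of them. Keeping the structures of the saddle point and of the minima on both sides as B3LYP-D3(BJ)/def2-SVP gave them, the barrier in electronic energy above the reactant at its lowest located minimum in the gas phase is 38.3 kcal/mol at B3LYP-D3(BJ)/def2-SVP, 37.9 kcal/mol at B3LYP-D3(BJ)/6-31G(d), 43.7 kcal/mol at M06-2X/6-31G(d) and 39.7 kcal/mol at ωB97M-V/def2-TZVP. We can also set each one beside the geometry's own level. Set against B3LYP-D3(BJ)/def2-SVP, B3LYP-D3(BJ)/6-31G(d)//B3LYP-D3(BJ)/def2-SVP moves the barrier, counted from the reactant at its lowest located minimum, by 0.4 kcal/mol: the two values count as about the same; both barriers are in electronic energy in the gas phase. Set against B3LYP-D3(BJ)/def2-SVP, M06-2X/6-31G(d)//B3LYP-D3(BJ)/def2-SVP raises the barrier, counted from the reactant at its lowest located minimum, by 5.4 kcal/mol; both barriers are in electronic energy in the gas phase.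

One question remains for the barrier: what happens when a continuum surrounds the molecule? At B3LYP-D3(BJ)/def2-SVP, in electronic energy, a conductor-like polarizable continuum model of acetonitrile in place of the gas phase lowers the barrier, counted from the reactant at its lowest located minimum, by 1.2 kcal/mol. With the second model, at B3LYP-D3(BJ)/def2-SVP, in electronic energy, the SMD (solvation model based on density) continuum model of acetonitrile in place of the gas phase moves the barrier, counted from the reactant at its lowest located minimum, by 1.0 kcal/mol: the two values count as about the same. Turning to the other solvent, at B3LYP-D3(BJ)/def2-SVP, in electronic energy, a conductor-like polarizable continuum model of toluene in place of the gas phase moves the barrier, counted from the reactant at its lowest located minimum, by 0.6 kcal/mol: the two values count as about the same. Finally, at B3LYP-D3(BJ)/def2-SVP, in electronic energy, the SMD (solvation model based on density) continuum model of toluene in place of the gas phase moves the barrier, counted from the reactant at its lowest located minimum, by 0.5 kcal/mol: the two values count as about the same.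

Where does the step lead, once we are over the saddle point? The step has a -10.8 kcal/mol reaction energy at B3LYP-D3(BJ)/def2-SVP in the gas phase, in electronic energy, between the minima at the two ends of the path. It ends with a -11.4 kcal/mol reaction energy at ωB97M-V/def2-TZVP//B3LYP-D3(BJ)/def2-SVP in the gas phase, in electronic energy, between the minima at the two ends of the path.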